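What barrier and what transition state belong to the step `FC(F)[CH2:9][OH:3].COC[CH:8]=[O:1]>>FC(F)[CH:9]=[O:3].COC[CH2:8][OH:1]`?

The forecaster could see the structures, the changing bonds, the level and the medium, but it could see no number of the calculation. The step drawn here, read from left to right, is an uncatalysed transfer of two hydrogens from an alcohol to a carbonyl group. Partner A is `[OH:3][CH2:9]C(F)F`, which bears O3, H9, H3 and C9, and partner B is `COC[CH:8]=[O:1]`, which bears O1 and C8. In partner A, C9 carries O3 and H9 and is joined to the difluoromethyl group, and O3 carries H3. In partner B, C8 is doubly bonded to O1 and is joined to the methoxymethyl group. H9-C9 and O3-H3 break, H9-C8 and H3-O1 form, C9-O3 rises to a double bond and C8-O1 drops to a single bond. On the right of the arrow, C9 and O3 belong to the aldehyde `O=CC(F)F`, and C8 and O1 belong to the alcohol `COCCO`.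

The forecaster reasoned that no metal or acid would polarize either partner. It reasoned that the bonds would have to reorganize through neutral, largely covalent bonding. The forecaster expected H9 to pass between the two carbons with scant charge stabilization. The forecaster thought that the passage of H3 between the two oxygens would be awkward for the geometry. The difluoromethyl group on C9 should make H9 a poorer donor and should push the barrier up. The methoxymethyl group on C8 should make C8 a reasonable acceptor of H9 and should partly offset that push. The forecaster concluded that the step would be slow. For H9-C9 the forecaster assumed the stretch that it associated with transfers between carbons. The forecaster pictured H3 as shared more symmetrically between O3 and O1, and it assumed a smaller stretch for O3-H3. The forecaster expected nearly symmetric bonding around the reacting atoms to place the transition state midway, and it judged that central.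

What happens on the computed path? Here the level is ωB97M-V/def2-TZVP//B3LYP-D3(BJ)/def2-SVP in the gas phase, energies are told in electronic energy with zero-point energy and a barrier is measured from the separated molecules, save where something else is named. The path runs in one stage, and its saddle point has a single imaginary frequency of 1392i cm-1. The step as a whole carries a reaction energy that comes to 4.1 kcal/mol in electronic energy with zero-point energy between the separate, relaxed molecules of the two sides at ωB97M-V/def2-TZVP//B3LYP-D3(BJ)/def2-SVP in the gas phase. Among the frontier orbitals of the two molecules, the gap from the HOMO of partner B to the LUMO of partner A at B3LYP-D3(BJ)/def2-SVP, 8.3 eV, is larger than the gap from the HOMO of partner A to the LUMO of partner B at B3LYP-D3(BJ)/def2-SVP, 6.8 eV.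

How high is the climb? Split between the two molecules, it is a matter of distortion and attraction: the 54.6 kcal/mol of electronic energy to distort partner A, the 17.0 kcal/mol of electronic energy to distort partner B and the electronic interaction energy of -49.6 kcal/mol between them add up to the barrier of 22.0 kcal/mol in electronic energy above the separated molecules at B3LYP-D3(BJ)/def2-SVP in the gas phase. Across the levels tried, keeping the structures of the saddle point and of the minima on both sides as B3LYP-D3(BJ)/def2-SVP gave them, the barrier in electronic energy with zero-point energy above the separated molecules in the gas phase is 19.4 kcal/mol at B3LYP-D3(BJ)/def2-SVP, 22.6 kcal/mol at B3LYP-D3(BJ)/6-31G(d), 25.7 kcal/mol at M06-2X/6-31G(d), 28.4 kcal/mol at ωB97X-D/6-311+G(d,p) and 29.1 kcal/mol at ωB97M-V/def2-TZVP. The blind forecast of 45.0 kcal/mol for the barrier in electronic energy with zero-point energy above the separated molecules at ωB97M-V/def2-TZVP//B3LYP-D3(BJ)/def2-SVP in the gas phase came out 15.9 kcal/mol too high.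

Which lengths does the saddle point have? At H9, the optimised structures place H9-C9 at 1.11 Å at the reactant end of the path and H9-C9 at 1.32 Å at the transition state. The forecast of 1.40 Å for H9-C9 came out 0.08 Å too long, which counts as a hit. For H3, the computed path has O3-H3 at 0.97 Å at the reactant end of the path and O3-H3 at 1.25 Å at the transition state. The forecast of 1.20 Å for O3-H3 came out 0.05 Å too short, which counts as a hit. The bond forming at carbon shows H9-C8 at 1.34 Å and H9-C8 at 1.11 Å at the product end of the path. The bond forming at oxygen shows H3-O1 at 1.15 Å at the transition state and H3-O1 at 0.97 Å at the product end of the path. By these lengths, the guesses that H3 would be shared more symmetrically than H9 and that O3-H3 would stretch less than H9-C9 did not hold.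

The bond orders are of Wiberg's kind, in the IAO basis and the charges are IAO charges, at B3LYP-D3(BJ)/def2-SVP. How far have the bonds come at the saddle point? The bond order of H9-C8 at the transition state, 0.45, and that of H3-O1, 0.48, are about the same, and the bond order of O3-H3 at the transition state, 0.39, is smaller than that of H9-C9, 0.47. The two carbon-oxygen bonds show C9-O3 with a bond order of 1.35 at the transition state and C8-O1 with a bond order of 1.30. Around H9, H9-C9 has made 49% of its change in bond order, and H9-C8 has made 48% of its change in bond order. Around H3, O3-H3 has made 55% of its change in bond order, and H3-O1 has made 56% of its change in bond order. At the transition state, H9-C9 and H9-C8 are about equally far along, and at the transition state, H3-O1 and O3-H3 are about equally far along. The four forming and breaking bonds have made 52% of their change in bond order on average at the transition state. The blind forecast that the transition state would be central holds: this is a central transition state.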